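`CC(=O)[C:2]#[N+:7][S-:9].CN(C)C(=O)[C:1]#[N:6]`

An acetyl group sits on C2 of `CC(=O)[C:2]#[N+:7][S-:9]`, where C2 is triple-bonded to N7, and N7 carries S9 as its terminal atom. A dimethylamide carbonyl sits on C1 of `CN(C)C(=O)[C:1]#[N:6]`, where C1 is triple-bonded to the terminal N6. The product side is `CC(=O)[c:2]1[n:7][s:9][c:1](C(=O)N(C)C)[n:6]1`. The step drawn here, read from left to right, is a 1,3-dipolar cycloaddition of a nitrile sulfide to a nitrile. On the reactant side, N7 bears a formal positive charge and S9 a formal negative charge, while the partner molecule bears no formal charge. Neither reactant contains a ring. The product is a neutral molecule built on a five-membered ring of two carbons, two nitrogens and one sulfur. Two bonds form between the reactants: C2-N6 joins the acetyl-bearing carbon to the nitrile nitrogen, and S9-C1 joins the sulfur to the carbon that bears the amide. The drawing shows no bond broken outright. C2-N7 and N6-C1, each triple on the reactant side, are bonds of the ring on the product side. In the ring, N6 stands between C2 and C1, and S9 stands between N7 and C1. Neither C2 nor C1 bears a hydrogen on either side of the arrow. The comparison is of electronic energies in the gas phase; both levels are run on one set of geometries, from B3LYP-D3(BJ)/def2-SVP; by reaction energy is meant the difference between the separate, relaxed molecules of the two sides. This step's reaction energy is -57.6 kcal/mol at B3LYP-D3(BJ)/def2-SVP and -53.4 kcal/mol at B3LYP-D3(BJ)/def2-TZVP: the reaction energy shifts by +4.2 kcal/mol. Among the 61 steps counted for this class, the same change of level shifts the reaction energy by +3.3 kcal/mol in the median, by +2.6 kcal/mol to +4.0 kcal/mol in eight of ten; this step, one of those counted, lies over that span. With a further step of this class in hand, add 3.3 kcal/mol to the value at B3LYP-D3(BJ)/def2-SVP, and the result estimates its reaction energy at B3LYP-D3(BJ)/def2-TZVP, usually to within 0.7 kcal/mol, that span's farthest reach from its median; such a margin covers the move from one level to the other and says nothing of the error left at the second. This step by the rule: -57.6 kcal/mol plus 3.3 kcal/mol comes to -54.3 kcal/mol; at B3LYP-D3(BJ)/def2-TZVP the calculation gives -53.4 kcal/mol; the difference, 0.9 kcal/mol, is outside the margin.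

How often such an estimate holds was counted on some computed cases of the class; for further cases it may hold less often.

For steps of this kind the more reliable ωB97M-V/def2-TZVP puts the reaction energy about 8 kcal/mol lower than B3LYP-D3(BJ)/def2-TZVP does, which would make it about -61 kcal/mol for this step.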